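`[H]/N=[C:4]1\O[C@H](C)[C@@H:7]1[NH2:1]`

The bonds of this step change within a ring of three atoms at the saddle point, made up of N1, C4 and C7. In the reactant `[H]/N=[C:4]1\O[C@H](C)[C@@H:7]1[NH2:1]` the amino nitrogen N1 is attached to C7, and C7 is attached to C4, the ring carbon that carries the exocyclic imine nitrogen and the ring oxygen. The reactant's own cycle is made up of C4, the oxygen, the methyl-bearing carbon and C7. The amino group stands outside it.

In the product `[H]/N=[C:4]1\O[C@H](C)[CH-:7][NH2+:1]1` the nitrogen has entered the cycle. C4-N1 forms and C4-C7 breaks, while N1 stays attached to C7. C4 has thus passed from the carbon to the neighbouring nitrogen, and N1 now stands between C4 and C7. As drawn, N1 carries a positive formal charge and C7 a negative formal charge. The whole change reads `[H]/N=[C:4]1\O[C@H](C)[C@@H:7]1[NH2:1]>>[H]/N=[C:4]1\O[C@H](C)[CH-:7][NH2+:1]1`.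

The geometries were optimised at B3LYP-D3(BJ)/def2-SVP in the gas phase, and the remaining levels are single points on these geometries. Three questions are open. How high is the barrier of this step at the geometry's own level? What do the other two levels give for it? By how much does each of them move the number?

For what follows, energies are given in electronic energy at B3LYP-D3(BJ)/def2-SVP in the gas phase, unless something else is named, and a barrier is counted from the minimum at the reactant end of the path. For the climb to the saddle point the calculation gives a barrier in electronic energy above the minimum at the reactant end of the path at B3LYP-D3(BJ)/def2-SVP in the gas phase that comes to 67.5 kcal/mol. The first single-point treatment yields a barrier in electronic energy above the minimum at the reactant end of the path at M06-2X/def2-TZVP//B3LYP-D3(BJ)/def2-SVP in the gas phase that comes to 65.8 kcal/mol. The second yields a barrier in electronic energy above the minimum at the reactant end of the path at ωB97M-V/def2-TZVP//B3LYP-D3(BJ)/def2-SVP in the gas phase that comes to 67.7 kcal/mol.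

The reaction energies are taken in the same order of levels. Between the neutral reactant and the charge-separated product the calculation finds a reaction energy in electronic energy between the minima at the two ends of the path at B3LYP-D3(BJ)/def2-SVP in the gas phase that comes to 50.4 kcal/mol. Next comes a reaction energy in electronic energy between the minima at the two ends of the path at M06-2X/def2-TZVP//B3LYP-D3(BJ)/def2-SVP in the gas phase that comes to 49.7 kcal/mol. The third value is a reaction energy in electronic energy between the minima at the two ends of the path at ωB97M-V/def2-TZVP//B3LYP-D3(BJ)/def2-SVP in the gas phase that comes to 50.5 kcal/mol.

There remain the shifts of the barrier against the geometry's own level, which are shown for this one saddle point and for nothing beyond it. According to the calculation, going from B3LYP-D3(BJ)/def2-SVP to M06-2X/def2-TZVP//B3LYP-D3(BJ)/def2-SVP, in electronic energy in the gas phase, lowers the barrier, counted from the minimum at the reactant end of the path, by 1.8 kcal/mol. Likewise, going from B3LYP-D3(BJ)/def2-SVP to ωB97M-V/def2-TZVP//B3LYP-D3(BJ)/def2-SVP, in electronic energy in the gas phase, moves the barrier, counted from the minimum at the reactant end of the path, by 0.2 kcal/mol, which counts as about the same.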